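The bonds to make and break are in front of me in `COC(=O)C[C:6]1=[CH:5][CH:2]=[CH:8][C@:9]1(C)[CH:1]=O>>COC(=O)C[C:6]1=[C:9](C)[C@@H:8]([CH:1]=O)[CH:2]=[CH:5]1`: C1-C8 forms and C1-C9 breaks. As drawn, from left to right, this step is a [1,5]-sigmatropic shift of an acyl group around a cyclopentadiene ring.

C1 is the formyl carbon. It starts on C9, the ring carbon that also carries the methyl group, and it ends up on C8, the ring neighbour of C9. The ring has five carbons on both sides of the arrow. The ring double bonds shift as well: C9-C6 rises to a double bond, C2-C5 rises to a double bond, C8-C2 drops to a single bond and C5-C6 drops to a single bond. The methyl group stays on C9, and the ester side chain stays on C6.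

I am after the saddle point between these two structures. How high is it? Which number do I call the barrier? Counted from which point?

One convention comes before any energy: the level is ωB97M-V/def2-TZVP//B3LYP-D3(BJ)/def2-SVP in the gas phase and the energies are given in electronic energy, unless something else is named; a barrier is counted from the reactant at its lowest located minimum. I start from a barrier in electronic energy above the reactant at its lowest located minimum at ωB97M-V/def2-TZVP//B3LYP-D3(BJ)/def2-SVP in the gas phase that comes to 15.1 kcal/mol. Now I walk through the kinds of energy, one rung at a time. The next rung is a barrier in electronic energy with zero-point energy above the reactant at its lowest located minimum at ωB97M-V/def2-TZVP//B3LYP-D3(BJ)/def2-SVP in the gas phase that comes to 14.0 kcal/mol. Then I take a barrier in enthalpy above the reactant at its lowest located minimum at ωB97M-V/def2-TZVP//B3LYP-D3(BJ)/def2-SVP in the gas phase that comes to 13.9 kcal/mol. As for the shift on that move, going from electronic energy to enthalpy at B3LYP-D3(BJ)/def2-SVP in the gas phase lowers the barrier, counted from the reactant at its lowest located minimum, by 1.2 kcal/mol.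

The free energy of activation is the gap in free energy between the saddle point and the reactant it starts from. I write down a barrier in free energy (harmonic, 1 atm) above the reactant at its lowest located minimum at ωB97M-V/def2-TZVP//B3LYP-D3(BJ)/def2-SVP in the gas phase that comes to 13.6 kcal/mol. For that move, going from electronic energy to free energy (harmonic, 1 atm) at B3LYP-D3(BJ)/def2-SVP in the gas phase lowers the barrier, counted from the reactant at its lowest located minimum, by 1.4 kcal/mol. The low modes are the next thing I change. That brings me to a barrier in free energy (low modes after Grimme, 1 atm) above the reactant at its lowest located minimum at ωB97M-V/def2-TZVP//B3LYP-D3(BJ)/def2-SVP in the gas phase that comes to 14.0 kcal/mol. The standard state is the final thing I change. I note a barrier in free energy (harmonic, 1 M) above the reactant at its lowest located minimum at ωB97M-V/def2-TZVP//B3LYP-D3(BJ)/def2-SVP in the gas phase that comes to 13.6 kcal/mol. Its partner is a barrier in free energy (low modes after Grimme, 1 M) above the reactant at its lowest located minimum at ωB97M-V/def2-TZVP//B3LYP-D3(BJ)/def2-SVP in the gas phase that comes to 14.0 kcal/mol.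

Now the zero. The path has a minimum of its own at the reactant end, and I can count from there too. That zero gives a barrier in electronic energy above the minimum at the reactant end of the path at ωB97M-V/def2-TZVP//B3LYP-D3(BJ)/def2-SVP in the gas phase that comes to 15.2 kcal/mol.

Where does the step lead? The formyl group now sits on C8, and the methyl group sits on C9 in the ring double bond.

I note a reaction energy in electronic energy between the minima at the two ends of the path at B3LYP-D3(BJ)/def2-SVP in the gas phase that comes to 1.2 kcal/mol.

I close on a reaction energy in electronic energy between the minima at the two ends of the path at ωB97M-V/def2-TZVP//B3LYP-D3(BJ)/def2-SVP in the gas phase that comes to 0.3 kcal/mol.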